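Which bonds change in this step, and what sits at the atoms that carry them?

Start with the groups on the reacting atoms, as the drawing has them: `COC[C:1](=[O:4])[N-:6][N+:7]#[C:2]c1ccccc1>>COC[c:1]1[o:4][c:2](-c2ccccc2)[n:7][n:6]1`. The step drawn here, read from left to right, is a ring closure of an N-acyl nitrile imine to a 1,3,4-oxadiazole.

On the left stands an open chain. C1 is a carbonyl carbon: it carries the methoxymethyl group, a double bond to O4 and a single bond to N6. N6 bears a formal negative charge and is joined to N7, which bears a formal positive charge. N7 is tied to C2 by a triple bond, and C2 carries the phenyl group. The chain is neutral overall, with its two opposite formal charges on neighbouring nitrogens.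

On the right stands a five-membered ring holding one oxygen and two nitrogens, and it has no formal charges. The ring runs from C1 to O4, on to C2, N7 and N6, and back to C1. The one new bond is C2-O4, which closes the ring, and no bond is gone as drawn. In the ring written with alternating bonds, C1-O4 drops to a single bond, N6-C1 rises to a double bond, and C2-N7, triple on the left, stands as a double bond.

Reaction energies are differences between the reactant and the product, each at its lowest located minimum; electronic energies in the gas phase are used throughout; the two levels differ in how the energy is computed, not in the structures: the geometries are those of B3LYP-D3(BJ)/def2-SVP. The reaction energy of this step is -37.0 kcal/mol at M06-2X/def2-TZVP, -40.9 kcal/mol at ωB97M-V/def2-TZVP, a shift of -3.9 kcal/mol. In this class, with 134 steps counted, the shift has its median at -3.3 kcal/mol; -3.6 kcal/mol to -3.1 kcal/mol holds eight of ten; this step is among those counted and lies under that span. As to a further step of the class, the estimate of the reaction energy at ωB97M-V/def2-TZVP is the value at M06-2X/def2-TZVP less 3.3 kcal/mol, allowing 0.3 kcal/mol (how far that span reaches from its median); what the margin covers is the shift's spread among the counted steps, not the error of either level. Worked on this step, -37.0 kcal/mol less 3.3 kcal/mol makes -40.3 kcal/mol, against -40.9 kcal/mol at ωB97M-V/def2-TZVP; the two values lie 0.6 kcal/mol apart, outside the margin.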